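`N#Cc1ccc([CH:6]=[CH2:4])cc1.FC(F)(F)[C:3](=[O:7])[O:1][OH:10]`

Both reactions keep the same oxygen source, `FC(F)(F)[C:3](=[O:7])[O:1][OH:10]`, and the same vinyl unit of C6 and C4. The step is drawn here for the 4-cyanophenyl member: `N#Cc1ccc([CH:6]=[CH2:4])cc1.FC(F)(F)[C:3](=[O:7])[O:1][OH:10]>>N#Cc1ccc([C@H:6]2[CH2:4][O:10]2)cc1.FC(F)(F)[C:3]([OH:7])=[O:1]`. C4-O10 and C6-O10 form, and C4, C6 and O10 close a ring. O10-O1 and O10-H10 break, H10-O7 forms, C4-C6 and C3-O7 drop to single bonds and O1-C3 rises to a double bond.

What differs? The alkene `[CH2:4]=[CH:6]c1ccc(C#N)cc1` carries a 4-cyanophenyl group, and `[CH2:4]=[CH:6]c1cccc(Cl)c1` carries a 3-chlorophenyl group. Each group stands on C6, an atom that receives a new bond in the step. Two questions are open. What does the exchange of groups do to the barrier? And what does it do to the bonds at the transition state?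

Take the barrier. What follows is electronic energy at ωB97M-V/def2-TZVP on geometries from B3LYP-D3(BJ)/def2-SVP in the gas phase wherever nothing else is named, with each barrier counted from the separated molecules. For this step, from the 4-cyanophenyl member to the 3-chlorophenyl member the barrier in electronic energy above the separated molecules at ωB97M-V/def2-TZVP//B3LYP-D3(BJ)/def2-SVP in the gas phase goes down by 1.3 kcal/mol, from 19.5 kcal/mol to 18.2 kcal/mol.

Now the transition states, one bond at a time. By bond order is meant the Wiberg bond order in the IAO basis, at B3LYP-D3(BJ)/def2-SVP. The group stands on C6. The next bond to ask about is C6-O10. How far has it come beside C4-O10, the other new bond to O10? At the transition state of the 4-cyanophenyl member, C6-O10 is less advanced than C4-O10, and at the transition state of the 3-chlorophenyl member, C4-O10 is further along than C6-O10.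

How does C6-O10 stand beside O10-O1, the bond that ties O10 to the acid? At the transition state of the 4-cyanophenyl member, O10-O1 is further along than C6-O10, and at the transition state of the 3-chlorophenyl member, O10-O1 is further along than C6-O10.

Then the hydrogen. How do its two bonds stand against each other? At the transition state of the 4-cyanophenyl member, H10-O7 and O10-H10 are about equally far along, and at the transition state of the 3-chlorophenyl member, H10-O7 and O10-H10 are about equally far along.

And how does the transfer of H10 stand beside the oxygen's own bonds? At the transition state of the 4-cyanophenyl member, O10-H10 is less advanced than C4-O10, and at the transition state of the 3-chlorophenyl member, C4-O10 is further along than O10-H10. For the bond that breaks at O10, O10-O1 is further along than H10-O7 at the transition state of the 4-cyanophenyl member, and O10-O1 is further along than H10-O7 at the transition state of the 3-chlorophenyl member.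

Do the two members differ in how much of each change has been made? The two members are about the same in the mean share of their change in bond order that the several forming and breaking bonds have made, the share of its change in bond order that C4-O10 has made, the share of its change in bond order that C6-O10 has made, the share of its change in bond order that H10-O7 has made, the share of its change in bond order that O10-H10 has made, the share of its change in bond order that O10-O1 has made and the synchronicity, all at the transition state.

Where on the path do these structures lie? The transition state is early in both members.

Where does the step end? The reaction energy in electronic energy between the separate, relaxed molecules of the two sides at ωB97M-V/def2-TZVP//B3LYP-D3(BJ)/def2-SVP in the gas phase for the 4-cyanophenyl member, -52.0 kcal/mol, and that for the 3-chlorophenyl member, -52.1 kcal/mol, are about the same.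

The same step has a second pair of barriers. The 4-cyanophenyl member shows a barrier for the 4-cyanophenyl member of 8.1 kcal/mol in electronic energy above the separated molecules at B3LYP-D3(BJ)/def2-SVP in the gas phase. The 3-chlorophenyl member shows a barrier for the 3-chlorophenyl member of 7.1 kcal/mol in electronic energy above the separated molecules at B3LYP-D3(BJ)/def2-SVP in the gas phase.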